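`COc1ccccc1[C:4]#[C:2][C@H:3](C)[O:6][CH:5]=[CH2:1]`

Student: In this molecule with a triple bond and an oxygen-bound vinyl group, which bonds change, in what sequence, and how high is the barrier?

Tutor: Start with what the drawing gives you. C4 carries an ortho-methoxyphenyl group and is joined by a triple bond to C2. C2 is bonded to C3, and C3 carries a methyl group and a hydrogen. C3 is also bonded to O6. O6 carries the vinyl group, in which C5 is joined by a double bond to the terminal methylene carbon C1. The reaction as drawn is `COc1ccccc1[C:4]#[C:2][C@H:3](C)[O:6][CH:5]=[CH2:1]>>COc1ccccc1[C:4]([CH2:1][CH:5]=[O:6])=[C:2]=[CH:3]C`. The chain from C4 through C2, C3, O6 and C5 to C1 runs over six atoms, and its two ends are the atoms of the new bond. C1-C4 forms and O6-C3 breaks. C5-O6 rises to a double bond, C1-C5 drops to a single bond, and C3-C2 rises to a double bond. On the right, C4, C2 and C3 make a chain of two double bonds, and C5 is an aldehyde carbon.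

The step drawn here, read from left to right, is a propargyl Claisen-type [3,3]-sigmatropic rearrangement to an allene. In the computed transition state, the group on the carbon losing its bond to oxygen is pseudo-equatorial: seen along the breaking bond, it lies farther than that carbon's hydrogen from the carbon beyond the oxygen; the pseudo-axial arrangement was not computed, so this barrier is that of the pseudo-equatorial arrangement alone and is not shown to be the reaction's lowest.

From the structures alone, one would expect a single transition state through the six-membered array, with the whole reorganisation happening in one stage. The forecaster reasoned that the bond to oxygen would break ahead of the new carbon-carbon bond, so O6-C3 should stretch first and C1-C4 should trail slightly. The methyl group on C3 should make that stretching somewhat easier. The transition state was expected to lie roughly midway. For the height, the forecaster reasoned that the alkyne would have to bend toward an allene geometry, and that aryl conjugation at C4 would lower the cost somewhat.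

Now to the calculation. Unless something else is named, an energy here is an electronic energy at B3LYP-D3(BJ)/def2-SVP in the gas phase, and a barrier is counted from the minimum at the reactant end of the path. The bond orders are of Wiberg's kind, in the IAO basis and the charges are IAO charges.

Student: Where does the transition state lie?

Tutor: The transition state comes at 39% of the stretch of the path in which the bonds change. On its position, the blind forecast that the transition state would be central holds: the two forming and breaking bonds have made 42% of their change in bond order at the transition state, on average: by that measure (under 40% early, over 60% late) it is central; where it lies on the way, in per cent of the stretch, is another measure.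

Student: How high is the climb?

Tutor: The calculation reports a barrier in electronic energy above the minimum at the reactant end of the path at ωB97M-V/def2-TZVP//B3LYP-D3(BJ)/def2-SVP in the gas phase that comes to 31.3 kcal/mol. Alongside it comes a barrier in electronic energy above the minimum at the reactant end of the path at B3LYP-D3(BJ)/def2-SVP in the gas phase that comes to 24.9 kcal/mol. The blind forecast of 27.0 kcal/mol for the barrier in electronic energy above the minimum at the reactant end of the path at B3LYP-D3(BJ)/def2-SVP in the gas phase lies 2.1 kcal/mol over the calculated value.

Student: Do C1-C4 and O6-C3 change together, or one after the other?

Tutor: O6-C3 is half changed at 35% of the stretch of the path in which the bonds change, and C1-C4 is half changed at 56% of that stretch. The blind forecast that O6-C3 would change before C1-C4 along the path holds: along the path O6-C3 changes before C1-C4. Regarding the overall course, the forecast that the path would run in one stage holds: the path runs in one stage.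

Now take C1-C4 and O6-C3 once more: at 49% of the stretch of the path in which the bonds change the electronic energy at B3LYP-D3(BJ)/def2-SVP in the gas phase is 23.7 kcal/mol above the minimum at the reactant end of the path, with C1-C4 at 2.20 Å (bond order 0.40), O6-C3 at 2.03 Å (0.28). Stay with the same two bonds: at 99% of that stretch the energy is -3.4 kcal/mol, with C1-C4 at 1.58 Å (bond order 0.91), O6-C3 at 2.46 Å (0.03). The point at 99% of that stretch is not the path's end: its energy stands 15.7 kcal/mol above the minimum at the product end of the path. The calculation gives a reaction energy of -19.1 kcal/mol in electronic energy between the minima at the two ends of the path at B3LYP-D3(BJ)/def2-SVP in the gas phase.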